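Bonds to sort out in `CN1[CH2:3][C:7](c2cc(F)cc(F)c2)=[C:2](C)[CH2:5]1>>Cn1[cH:3][c:7](-c2cc(F)cc(F)c2)[c:2](C)[cH:5]1.[H][H]`: H3-H5 has to form, H3-C3 and C5-H5 have to break. The step drawn here, read from left to right, is a loss of dihydrogen from a five-membered ring (a 1,4-elimination across the ring).

Start with the reactant, a neutral dihydropyrrole. Its ring has five atoms: the nitrogen, C3, C7, C2 and C5. The nitrogen carries a methyl group and is bonded to C3 and C5. C3 and C5 are the two ring methylene carbons, each with two hydrogens. H3 is one of the pair on C3, and H5 is one of the pair on C5. Note that C3 and C5 have no direct bond to each other: they are linked through the nitrogen on one side and through C7 and C2 on the other. The drawn double bond of the ring joins C7 and C2, and neither of these two carbons bears a hydrogen. C7 carries a difluorophenyl group, with its two fluorine atoms on the meta positions of that ring. C2 carries a methyl group.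

Now the bookkeeping. Of the four hydrogens on C3 and C5, two leave, one from each carbon, and they leave as one new molecule, `[H][H]`. The ring carbons change as well: C3-C7 rises to a double bond, C2-C5 rises to a double bond, and C7-C2 drops to a single bond. The nitrogen and its methyl group, the methyl group on C2 and the difluorophenyl group on C7 take no part in the list of changes.

One molecule stands on the left, two on the right. New in `C[c:2]1[cH:5]n(C)[cH:3][c:7]1-c1cc(F)cc(F)c1` is the pyrrole ring, in which C3 and C5 each bear one hydrogen.

B3LYP-D3(BJ)/def2-SVP for energies, geometries and harmonic frequencies alike, an ideal gas at 298.15 K and 1 atm; in this class one molecule passes through the saddle point, and barriers count from the reactant at its lowest located minimum. The Gibbs free energy of activation is the electronic barrier plus the changes in zero-point energy and thermal enthalpy, plus the entropy term, which is minus the temperature times the change in entropy. The barrier goes from 45.6 kcal/mol in electronic energy to 41.4 kcal/mol in free energy: by -4.2 kcal/mol. Four in five of 159 counted reactions of the class show a correction from -4.8 kcal/mol to -3.7 kcal/mol, median -4.1 kcal/mol; here it lies inside that range. Among these reactions a correction of -4.1 kcal/mol brought the electronic barrier to the one in free energy, within a margin of 0.7 kcal/mol, in at least four cases in five. What the median correction gives here, 41.5 kcal/mol, misses the computed 41.4 kcal/mol by 0.1 kcal/mol: inside the margin.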